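Bonds to make and break in `COC(OC)[C:4]#[N+:6][CH-:9]/[CH:5]=[CH:7]/C>>COC(OC)[C:4]1=[N:6][CH:9]=[CH:5][C@H:7]1C`: C4-C7 is the one to make, and none breaks as drawn. The step drawn here, read from left to right, is a 1,5-electrocyclisation of a C-vinyl nitrile ylide.

Note to self on the reactant: it is an open chain carrying a pair of formal charges, plus on N6 and minus on C9. C4 is triple-bonded to N6 and bears the dimethoxymethyl group, a carbon with two methoxy groups and one hydrogen. On its other side N6 is joined to C9, which bears one hydrogen. C9 is joined to C5, and C5 is double-bonded to C7, which bears a methyl group and one hydrogen; the alkene is drawn trans. The reacting chain is C4, N6, C9, C5, C7, and its two ends are the atoms that meet. C5-C7 drops to a single bond, and C9-C5 rises to a double bond. The triple bond at C4 becomes a double bond to N6. New in the product: a neutral five-membered ring closed by C4-C7, with C4 keeping its dimethoxymethyl group and C7 now a stereocentre, drawn with one defined configuration, bearing methyl and hydrogen.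

Counted from the reactant at its lowest located minimum: electronic energies, gas phase, geometries from B3LYP-D3(BJ)/def2-SVP throughout. The barrier of this step: 16.7 kcal/mol at B3LYP/def2-SVP; 12.9 kcal/mol at B3LYP-D3(BJ)/def2-SVP; the move, -3.8 kcal/mol. In its class the 145 steps computed alike have a median move of -1.1 kcal/mol; the middle eight tenths reach from -2.5 kcal/mol to -0.3 kcal/mol: this step lies under the lower end of that span. The median move of the class, -1.1 kcal/mol, falls short of the allowance in size, so the allowance weighs more; take the barrier at B3LYP/def2-SVP of a next step computed alike and add the median of its class; the barrier at B3LYP-D3(BJ)/def2-SVP should lie within 1.4 kcal/mol of that: the sum lay that near in eight of ten or more of the steps counted. The bare distance between this step's two barriers is 3.8 kcal/mol; the sum with the median, 15.6 kcal/mol, is 2.7 kcal/mol off, outside the allowance. This step belongs to the 145 steps counted.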